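Notes to self on the vinyl shift in `C=[CH:9]/[C:3](C)=C\[N:2]=C`. On seeing the structures, the forecaster thought of a vinyl group walking from carbon to nitrogen. As drawn, C9 is the inner carbon of the vinyl group and sits on C3, which also carries a methyl group. One methine carbon lies between C3 and N2, and N2 is doubly bonded to a terminal methylene. In the step, C3-C9 breaks and C9-N2 forms. The product is `C=[CH:9][N+:2](=C)/C=[C-:3]/C`, drawn with a formal positive charge on N2 and a formal negative charge on C3. The whole labelled reaction, for reference: `C=[N:2]/C=[C:3](/C)[CH:9]=C>>C=[N+:2](/C=[C-:3]/C)[CH:9]=C`.

The forecaster pictured a four-membered cyclic arrangement made of C3, the methine carbon, N2 and C9. It reasoned that the migrating carbon would have to bridge both ends at the saddle point. The forecaster argued that the cost should come from the product. It reasoned that C3 would be left as a carbanion with only the neighbouring iminium unit to help it, and it thought the methyl group would be a poor support for negative charge. With no solvent around, the forecaster expected the charge-separated product to lie well above the reactant. From this the forecaster inferred that the transition state should be late and should look like that product. For the geometry, it expected the new bond to nitrogen to be already fairly short and the old bond to C3 to be stretched yet still within bonding range. The forecaster reasoned that a four-centre arrangement should keep both partial bonds longer than ordinary single bonds. For the barrier, it argued that a suprafacial shift of this kind should be orbitally disfavoured as a concerted process, and it judged that the tight four-centre geometry would add to the cost. The forecaster concluded that the barrier should sit above usual pericyclic values and close to or above the reaction energy.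

Now the calculation, geometry before energy. The reference points for the two bonds are C3-C9 measuring 1.47 Å at the reactant end of the path and C9-N2 measuring 1.44 Å at the product end of the path. The optimised saddle point has C9-N2 measuring 1.55 Å at the transition state. On that distance, the forecast of 1.95 Å for C9-N2 came out 0.40 Å too long. The other changing bond shows up as C3-C9 measuring 1.97 Å. The forecast of 2.20 Å for C3-C9 came out 0.23 Å too long. The saddle point carries a single imaginary frequency of 339i cm-1. Looking at what moves in that mode, of the stretching of the two forming and breaking bonds in the imaginary mode, C3-C9 makes up 88%.

Next question for myself: how far has each bond come? Convention to remember: bond orders are Wiberg bond orders in the IAO basis and charges are IAO charges, at B3LYP-D3(BJ)/def2-SVP. At the saddle point I find a bond order of 0.81 for C9-N2 at the transition state and a bond order of 0.50 for C3-C9. In terms of progress, C9-N2 has made 80% of its change in bond order, and C3-C9 has made 57% of its change in bond order. To add to that, on average the two forming and breaking bonds stand at 69% of their change in bond order. Where the saddle point lies along the path: the blind forecast that the transition state would be late holds: the saddle point is late.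

Charges, each beside its reactant value. N2 goes from a charge of -0.24 e on N2 at the reactant end of the path to a charge of 0.04 e on N2 at the transition state. C3 goes from a charge of 0.03 e on C3 at the reactant end of the path to a charge of -0.08 e on C3 at the transition state.

Finally the energies. Convention again, written down once: energies are given in electronic energy at ωB97M-V/def2-TZVP//B3LYP-D3(BJ)/def2-SVP in the gas phase, unless something else is named, and a barrier is counted from the minimum at the reactant end of the path. Between the two ends the computed path has a reaction energy in electronic energy between the minima at the two ends of the path at ωB97M-V/def2-TZVP//B3LYP-D3(BJ)/def2-SVP in the gas phase that comes to 69.5 kcal/mol. The climb to the saddle point is a barrier in electronic energy above the minimum at the reactant end of the path at ωB97M-V/def2-TZVP//B3LYP-D3(BJ)/def2-SVP in the gas phase that comes to 81.9 kcal/mol. For the height of that climb, the blind forecast of 50.0 kcal/mol for the barrier in electronic energy above the minimum at the reactant end of the path at ωB97M-V/def2-TZVP//B3LYP-D3(BJ)/def2-SVP in the gas phase came out 31.9 kcal/mol too low.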